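Bonds to sort out in `C[C:4]#[N+:2][O-:3].FC(F)[C:1](C1CC1)=[O:6]>>C[C:4]1=[N:2][O:3][C@:1](C(F)F)(C2CC2)[O:6]1`: C4-O6 forms and O3-C1 forms. Nothing has to break outright as drawn. O6-C1 drops to a single bond, and C4-N2 is drawn triple on the left and double on the right. As drawn, from left to right, this step is a 1,3-dipolar cycloaddition of a nitrile oxide to a carbonyl group. Partner A is `C[C:4]#[N+:2][O-:3]`, which bears N2, O3 and C4, and partner B is `[O:6]=[C:1](C(F)F)C1CC1`, which bears C1 and O6.

Now what sits on the reacting atoms. C4 carries a methyl group. C1 carries the difluoromethyl group and the cyclopropyl ring, and O6 is its carbonyl oxygen. In partner A, N2 has the formal plus charge and O3 the formal minus charge. The product ring is drawn with five members, two of them oxygens.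

Questions to work through, in this order. How long are the new bonds at the saddle point? How far has each one come? Is there an intermediate on the way? How high is the climb, and what does bending each partner cost? Which partner gives electrons? Where does the step end?

Lengths, then. The optimised structure has C4-O6 at 1.97 Å and O3-C1 at 2.08 Å at the transition state. For scale, the path finishes with a C4-O6 distance of 1.36 Å at the product end of the path and an O3-C1 distance of 1.43 Å.

Next, bond orders. Charges are IAO charges and bond orders are Wiberg bond orders in the IAO basis, at B3LYP-D3(BJ)/def2-SVP. How far has each new bond come? The bond order of C4-O6 at the transition state, 0.30, and that of O3-C1, 0.31, are about the same. On average the two forming bonds stand at 30% of their change in bond order at the transition state. And the bonds already present in the partners? The saddle point carries a C4-N2 bond order of 2.16, an O6-C1 bond order of 1.51 and an N2-O3 bond order of 1.29. Where does that place the saddle point between the two ends? This is an early transition state. Is there an intermediate between them? The path runs in one stage.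

Now the height. Here the level is ωB97M-V/def2-TZVP//B3LYP-D3(BJ)/def2-SVP in the gas phase, energies are told in enthalpy and a barrier is measured from the complex of the two partners, save where something else is named. The calculation finds a barrier that comes to 14.7 kcal/mol above the complex of the two partners, in enthalpy at ωB97M-V/def2-TZVP//B3LYP-D3(BJ)/def2-SVP in the gas phase.

What does it cost to bend each partner into shape? The electronic distortion energy of partner B at B3LYP-D3(BJ)/def2-SVP in the gas phase, 6.8 kcal/mol, is smaller than that of partner A, 25.2 kcal/mol. Opposite those costs stands an electronic interaction energy of -23.7 kcal/mol between the two distorted partners at the transition state at B3LYP-D3(BJ)/def2-SVP in the gas phase.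

Which partner gives electrons? Partner A has given up 0.10 e of charge at the transition state, and partner B has taken up 0.10 e of charge at the transition state. Atom by atom, partner A's carbon goes from a charge of 0.02 e on C4 at the reactant end of the path to a charge of 0.19 e on C4 at the transition state. Which pairing of frontier orbitals lies closer? The gap from the HOMO of partner A to the LUMO of partner B at B3LYP-D3(BJ)/def2-SVP, 5.4 eV, is smaller than the gap from the HOMO of partner B to the LUMO of partner A at B3LYP-D3(BJ)/def2-SVP, 8.2 eV.

Last question, the end of the step. Computed, the path closes with a reaction energy of -32.6 kcal/mol between the minima at the two ends of the path, in enthalpy at ωB97M-V/def2-TZVP//B3LYP-D3(BJ)/def2-SVP in the gas phase.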